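`CS[CH:7]=[C:4]=O.C1C[CH:8]=[CH:9]O1>>CS[C@@H:7]1[C:4](=O)[C@H:9]2OCC[C@@H:8]12`

`O=[C:4]=[CH:7]Cl.C1C[CH:8]=[CH:9]O1>>O=[C:4]1[C@H:7](Cl)[C@H:8]2CCO[C@@H:9]12`

One class holds both reactions shown: taken from left to right as drawn, either one is a [2+2] cycloaddition of a ketene with an alkene to a cyclobutanone.

One swap separates the two drawings: the methylthio member has a methylthio group on C7, bonded through sulfur, and the chloro member has a chloro group there. On the left-hand side of each reaction stand two separate molecules. One is the ketene, with C7 doubly bonded to C4 and C4 doubly bonded to oxygen. The other is a five-membered ring with one oxygen in it and a double bond between C8 and C9, where C9 is the carbon bonded to the ring oxygen. On the right-hand side stands one molecule, a cyclobutanone with a five-membered ring fused to it. The cyclobutanone ring runs C4, C7, C8, C9 and back to C4, with C4 as the carbonyl carbon. Two bonds form: C7-C8 and C4-C9. No bond is gone outright. C7-C4 drops to a single bond, and C9-C8 drops to a single bond. Note for later: on both sides the swapped group sits directly on C7, an atom whose bonds change. On the left-hand side C4 is its one neighbouring reacting atom; on the right-hand side C4 and C8 both are.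

Only the medium changes; the reaction energies stay electronic and at B3LYP-D3(BJ)/def2-SVP; structures are not part of the comparison: reactants and products are the gas-phase ones in both media; two reaction energies within 1.0 kcal/mol of each other are too close to call; otherwise the more negative one is named as the lower; for both members the reaction energy is taken between the separate, relaxed molecules of the two sides, right-hand side less left-hand side.

In the gas phase the methylthio member shows a reaction energy of -24.9 kcal/mol, the chloro member one of -30.5 kcal/mol; the two differ by 5.6 kcal/mol, with the chloro member the lower.

Taken in a conductor-like polarizable continuum model of acetonitrile, the reaction energy is -26.1 kcal/mol in the methylthio member's case and -32.2 kcal/mol in the chloro member's; the difference comes to 6.1 kcal/mol, and the lower value belongs to the chloro member.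

The difference, the chloro member's reaction energy less the methylthio member's, is what a formal exchange would cost or give: the chloro member's reaction forwards together with the methylthio member's backwards.

The step from the gas phase to the conductor-like model of acetonitrile changes the reaction energy of the methylthio member by -1.2 kcal/mol and that of the chloro member by -1.7 kcal/mol; the difference between the two changes by 0.5 kcal/mol, from -5.6 kcal/mol to -6.1 kcal/mol.

For this class the count runs over 45 pairs, which draw on 58 reactions: signs aside, the median is 1.5 kcal/mol for a reaction energy's shift and 0.5 kcal/mol for a difference's change, and 0.8 kcal/mol bounds the change in eight pairs out of ten; of 39 pairs with a lower member in the gas phase, that member is still the lower in the conductor-like model of acetonitrile in 39, the other one in none, and the call is too close in none; this pair was itself counted.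

If the pair is a new one of this class, take the difference in the conductor-like model of acetonitrile to be its value in the gas phase: within 0.8 kcal/mol of that value eight times out of ten; the ranking is kept in 39 of 39 ranked pairs; the 0.5 kcal/mol of a difference compares with 1.5 kcal/mol for a reaction energy on its own: at least double; what is measured is the change of medium, not the error of the continuum model.

Carried over unchanged, this pair's difference would be off by 0.5 kcal/mol, within the 0.8 kcal/mol allowed; the chloro member stays the lower member, in the gas phase and in the conductor-like model of acetonitrile.

How often such an estimate holds was counted on some computed cases of the class; for further cases it may hold less often.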